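One bond to make and one to break stand in `Fc1c(F)c(F)c(C[S:4][O:5][CH2:9][C:6]#[CH:1])c(F)c1F>>Fc1c(F)c(F)c(C[S@@:4]([CH:1]=[C:6]=[CH2:9])=[O:5])c(F)c1F`: C1-S4 forms between the alkyne terminus and the sulfur, and C9-O5 breaks between the propargylic methylene group and the oxygen. The starting molecule is a sulfenate ester. Its divalent sulfur S4 is singly bonded to the oxygen O5 and to a benzylic methylene group, and that methylene group stands on a benzene ring whose other five positions each carry a fluorine atom. O5 carries the propargyl chain: C9 is a methylene group with two hydrogens, C6 is the internal alkyne carbon, and C1 is the terminal alkyne carbon with one hydrogen. The reacting atoms S4, O5, C9, C6 and C1 form a ring of five atoms at the transition state. In the same step, C1-C6 drops to a double bond and C6-C9 rises to a double bond, which gives an allene chain with C6 at its centre and C9 as its methylene end. O5-S4 rises to a double bond, and the product is a sulfoxide: S4 now bears the doubly bonded oxygen O5, the allenyl carbon C1 and the benzylic methylene group, and it is drawn as a stereocentre. We have computed 38 reactions of this reaction's class ourselves and counted them into a card (a summary in numbers, counted over reactions of one class); as drawn, each of them is a [2,3]-sigmatropic rearrangement of a propargylic sulfenate to an allenyl sulfoxide; all of them start from a prop-2-ynyl sulfenate whose sulfur stands on a CH2 group. At ωB97M-V/def2-TZVP//B3LYP-D3(BJ)/def2-SVP in the gas phase, all energies are electronic; a barrier counts from the minimum at the reactant end of the path. Eight of ten barriers of the card lie between 22.3 kcal/mol and 24.0 kcal/mol; the median is 23.1 kcal/mol. As an estimate for a member left out, the median of the others has a mean absolute error of 0.5 kcal/mol; for 100% of the members it lies within two kcal/mol. The estimate for this reaction is 23.1 kcal/mol: the median of the members beside it. The barrier that the calculation finds for this reaction is 23.6 kcal/mol. The range of eight in ten of the card's barriers has this one inside it. Estimate and calculation lie 0.5 kcal/mol apart, the estimate too low; on the mean the card errs by 0.5 kcal/mol, so this miss is about as large. At the saddle point, C1-S4: between 2.27 Å and 2.37 Å in eight of ten of the card's reactions, 2.31 Å by the card's estimate, 2.38 Å in the calculation; C9-O5: between 1.83 Å and 1.94 Å in eight of ten of the card's reactions, 1.87 Å by the card's estimate, 1.90 Å in the calculation.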